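`C[O:8][C:2][CH2:7]F`

The two structures differ at one place, the group on C7: fluoro in one member and 4-cyanophenyl in the other. The fluoro member reacts as `C[O:8][C:2][CH2:7]F>>C[O:8]/[CH:2]=[CH:7]/F`, and the 4-cyanophenyl member as `C[O:8][C:2][CH2:7]c1ccc(C#N)cc1>>C[O:8]/[CH:2]=[CH:7]/c1ccc(C#N)cc1`. In the reactants, C2 carries the methoxy group through O8 and bears no hydrogen, while C7 carries two hydrogens, H7 among them. In both members H7-C2 forms and H7-C7 breaks. The varied group sits on a reacting atom itself, C7, whose bond to H7 breaks, and C7 is bonded to C2, where the new bond forms.

Three questions are open. What does exchanging fluoro for 4-cyanophenyl do to the barrier of this hydrogen shift? Do the distances from H7 to C7 and to C2 at the saddle point differ between the members? And where does each step end?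

What follows is electronic energy at ωB97M-V/def2-TZVP on geometries from B3LYP-D3(BJ)/def2-SVP in the gas phase wherever nothing else is named, with each barrier counted from the minimum at the reactant end of the path. In the calculation, going from the fluoro member to the 4-cyanophenyl member lowers the barrier in electronic energy above the minimum at the reactant end of the path at ωB97M-V/def2-TZVP//B3LYP-D3(BJ)/def2-SVP in the gas phase by 2.8 kcal/mol, from 23.7 kcal/mol to 20.9 kcal/mol.

Now the two transition states. The group stands on C7. The bond to ask about next is H7-C7, and it comes paired with H7-C2, the bond forming to the same hydrogen. How long is each in the fluoro member? H7-C2 at the transition state of the fluoro member, 1.33 Å, and H7-C7, 1.34 Å, are about the same. The same question goes to the 4-cyanophenyl member. H7-C2 at the transition state of the 4-cyanophenyl member, 1.32 Å, and H7-C7, 1.33 Å, are about the same.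

For the progress of the bonds, the bond orders are of Wiberg's kind, in the IAO basis, at B3LYP-D3(BJ)/def2-SVP. How far have H7-C2 and H7-C7 come in each member, and how evenly? The two members are about the same in the H7-C2 distance, the H7-C7 distance, the mean share of their change in bond order that the two forming and breaking bonds have made and the synchronicity, all at the transition state. Where along the path does each saddle point lie? The transition state is central in both members.

Where does each step end? C7-C2 rises to a double bond in both products, and the former H7 stands on C2. For the step as a whole, the reaction energy in electronic energy between the minima at the two ends of the path at ωB97M-V/def2-TZVP//B3LYP-D3(BJ)/def2-SVP in the gas phase for the 4-cyanophenyl member, -50.1 kcal/mol, is lower than that for the fluoro member, -44.8 kcal/mol.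

The optimisation that made the geometries carries its own energies. Those energies give a barrier of 22.0 kcal/mol in electronic energy above the minimum at the reactant end of the path at B3LYP-D3(BJ)/def2-SVP in the gas phase for the fluoro member. Beside it stands a barrier of 18.9 kcal/mol in electronic energy above the minimum at the reactant end of the path at B3LYP-D3(BJ)/def2-SVP in the gas phase for the 4-cyanophenyl member.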